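Question: for the step `O[CH:1]=[O:8].[CH3:5][CH2:4][OH:7]>>[CH2:5]=[CH2:4].O[CH:1]([OH:8])[OH:7]`, say which bonds change, where the transition state lies on the path, and how high the barrier is.

Start with the drawn structures. In `O[CH:1]=[O:8]` the carbon C1 carries a hydrogen, a hydroxyl group and the doubly bonded oxygen O8. In `[CH3:5][CH2:4][OH:7]` the oxygen O7 belongs to a hydroxyl group on the methylene carbon C4, and C4 is joined to the methyl carbon C5, which bears H5. The products are `[CH2:5]=[CH2:4]` and `O[CH:1]([OH:8])[OH:7]`, the second with three hydroxyl groups on C1. Reading one side against the other gives the list of changes. O7-C1 forms and H5-O8 forms. C5-H5 breaks and C4-O7 breaks. C1-O8 drops to a single bond, and C4-C5 rises to a double bond. The reacting atoms C1, O8, H5, C5, C4 and O7 form a ring of six atoms at the transition state.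

What would one expect from these structures alone? The forecaster reasoned that H5 stands on a carbon with nothing to make it acidic. It reasoned that C4-O7 is a strong bond at a primary carbon with no group nearby to support a cation. The forecaster thought that the hydroxyl group on C1 should blunt the pull of C1 on O7. Two strong bonds would be given up for a weak pi bond and a product of low stability, so the forecaster expected a costly step with a late transition state. On the sequence, the forecaster pictured positive character building on O7 as it nears C1, which should loosen C4-O7. The lengthening of C4-O7 would then acidify H5, and only then would H5 be expected to move to O8. The forecaster concluded that C4-O7 would change before H5-O8, and that the path would run in two stages through one saddle point, with heavy-atom motion expected to come before the hydrogen transfer.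

Now the calculation, with its conventions stated once: unless something else is named, an energy here is an electronic energy at B3LYP-D3(BJ)/def2-SVP in the gas phase, and a barrier is counted from the complex of the two partners; charges are IAO charges and bond orders are Wiberg bond orders in the IAO basis.

Look at the four forming and breaking bonds near the reactant end of the path: at 3% of the stretch of the path in which the bonds change the electronic energy at B3LYP-D3(BJ)/def2-SVP in the gas phase is 17.6 kcal/mol above the complex of the two partners, with O7-C1 at 2.13 Å (bond order 0.11), H5-O8 at 1.85 Å (0.04), C5-H5 at 1.09 Å (0.91), C4-O7 at 1.44 Å (0.95). The next place to inspect is the top of the profile, with an eye on where H5 stands between C5 and O8 and how O7 is shared between C4 and C1: at 62% of that stretch the energy is 62.7 kcal/mol, with O7-C1 at 1.62 Å (bond order 0.62), H5-O8 at 1.30 Å (0.37), C5-H5 at 1.33 Å (0.49), C4-O7 at 1.90 Å (0.46). This point is the saddle point itself, as the transition state comes at 62% of the stretch of the path in which the bonds change.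

On the position of that saddle point, the blind forecast that the transition state would be late does not hold: judged by how far the bond changes have come, the transition state is central. Now the sequence of C4-O7 and H5-O8. The forecast that C4-O7 would change before H5-O8 along the path stays open: the calculation does not settle it. The two bonds can be placed on the path individually: C4-O7 reaches half of its change at 60% of the stretch of the path in which the bonds change, and H5-O8 reaches half of its change at 63% of that stretch. As for the shape of the path, the blind forecast that the path would run in two stages does not hold: the path has a single stage.

That leaves the height. The optimised structures yield a barrier in electronic energy above the complex of the two partners at B3LYP-D3(BJ)/def2-SVP in the gas phase that comes to 62.7 kcal/mol. A second energy on the same geometries gives a barrier in electronic energy above the complex of the two partners at ωB97M-V/def2-TZVP//B3LYP-D3(BJ)/def2-SVP in the gas phase that comes to 65.6 kcal/mol. The blind forecast of 50.0 kcal/mol for the barrier in electronic energy above the complex of the two partners at B3LYP-D3(BJ)/def2-SVP in the gas phase came out 12.7 kcal/mol too low.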